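I begin with the drawing: `C[C:5]([CH:2]=[CH2:4])=[CH2:9].C/[N:1]=[CH:8]/C1CC1>>C[C:5]1=[CH:2][CH2:4][N:1](C)[C@@H:8](C2CC2)[CH2:9]1`. C5 carries a methyl group and is bonded to C2 and C9. C4 and C9 are the two methylene ends. C8 carries the cyclopropyl group. N1 carries a methyl group. Two bonds form: C9-C8 and C4-N1. C5-C2 rises to a double bond. C9-C5, C2-C4 and C8-N1 each drop to a single bond. The product has a six-membered ring that holds N1.

As drawn, from left to right, this step is a hetero-Diels-Alder reaction of a diene with a heterodienophile.

Now I go through what a forecaster made of these structures. The forecaster reasoned that the imine was neutral and unactivated. It thought that the cyclopropyl group on C8 would do nothing to lower the empty orbital of the imine. The forecaster expected no strong polarization pulling the partners together. The forecaster concluded that the barrier should lie well above that of an activated dienophile. The forecaster pictured a trade of two pi bonds for two new single bonds, and the forecaster judged that trade downhill. It expected less gain than with an all-carbon partner, because the carbon-nitrogen pi bond lost should be strong and the new carbon-nitrogen single bond should be weaker than a carbon-carbon one.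

I turn to the saddle point. It is the endo one, and its reacting atoms form a ring of six. I need one convention for its height. From here on, unless the sentence names something else, read every energy as electronic energy at ωB97M-V/def2-TZVP on geometries from B3LYP-D3(BJ)/def2-SVP in the gas phase and every barrier as measured from the separated molecules. The calculation gives a barrier of 27.9 kcal/mol above the separated molecules, in electronic energy at ωB97M-V/def2-TZVP//B3LYP-D3(BJ)/def2-SVP in the gas phase. That is my anchor. The blind forecast of 30.0 kcal/mol for the barrier in electronic energy above the separated molecules at ωB97M-V/def2-TZVP//B3LYP-D3(BJ)/def2-SVP in the gas phase turned out 2.1 kcal/mol too high.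

I walk from one kind of energy to the next. Next on my ladder stands a barrier of 29.5 kcal/mol above the separated molecules, in electronic energy with zero-point energy at ωB97M-V/def2-TZVP//B3LYP-D3(BJ)/def2-SVP in the gas phase. Then I reach a barrier of 28.7 kcal/mol above the separated molecules, in enthalpy at ωB97M-V/def2-TZVP//B3LYP-D3(BJ)/def2-SVP in the gas phase. The free energy of activation is the gap in free energy between the saddle point and the starting point, the quantity that a rate goes by. The harmonic treatment yields a barrier of 42.5 kcal/mol above the separated molecules, in free energy (harmonic, 1 atm) at ωB97M-V/def2-TZVP//B3LYP-D3(BJ)/def2-SVP in the gas phase. Changing the treatment of the low modes yields a barrier of 43.1 kcal/mol above the separated molecules, in free energy (low modes after Grimme, 1 atm) at ωB97M-V/def2-TZVP//B3LYP-D3(BJ)/def2-SVP in the gas phase. The standard state is my last switch. The harmonic route then arrives at a barrier of 40.6 kcal/mol above the separated molecules, in free energy (harmonic, 1 M) at ωB97M-V/def2-TZVP//B3LYP-D3(BJ)/def2-SVP in the gas phase. The low-mode route arrives at a barrier of 41.2 kcal/mol above the separated molecules, in free energy (low modes after Grimme, 1 M) at ωB97M-V/def2-TZVP//B3LYP-D3(BJ)/def2-SVP in the gas phase.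

Now the zero of the count. Two partners can be counted from the separated molecules or from the complex that they form. Counted from the complex of the two partners the barrier in electronic energy at B3LYP-D3(BJ)/def2-SVP in the gas phase is 2.0 kcal/mol higher than counted from the separated molecules. One caution: in a basis of this size each partner borrows the other's basis functions once the two are close, which lowers the complex and the transition state by a few kcal/mol against the separated molecules (basis-set superposition). I settle on the complex as a starting point of its own. From it I get a barrier of 29.1 kcal/mol above the complex of the two partners, in electronic energy at ωB97M-V/def2-TZVP//B3LYP-D3(BJ)/def2-SVP in the gas phase. On the free-energy side I note a barrier of 32.1 kcal/mol above the complex of the two partners, in free energy (low modes after Grimme, 1 atm) at ωB97M-V/def2-TZVP//B3LYP-D3(BJ)/def2-SVP in the gas phase.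

Where does the step lead? The two sides show a reaction energy that comes to -33.1 kcal/mol between the separate, relaxed molecules of the two sides, in electronic energy at ωB97M-V/def2-TZVP//B3LYP-D3(BJ)/def2-SVP in the gas phase. The path shows a reaction energy that comes to -25.7 kcal/mol between the minima at the two ends of the path, in electronic energy at ωB97M-V/def2-TZVP//B3LYP-D3(BJ)/def2-SVP in the gas phase. The smaller basis shows a reaction energy that comes to -25.4 kcal/mol between the minima at the two ends of the path, in electronic energy at B3LYP-D3(BJ)/def2-SVP in the gas phase. The blind forecast of -32.0 kcal/mol for the reaction energy in electronic energy between the separate, relaxed molecules of the two sides at ωB97M-V/def2-TZVP//B3LYP-D3(BJ)/def2-SVP in the gas phase turned out 1.1 kcal/mol too high, which counts as a hit.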